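`O=C[C:1]1=[C:9](c2ccccc2)[CH2:3][O:5][C:8](=O)[CH2:2]1>>O=C[C:1]([C:9](c1ccccc1)=[CH2:3])=[CH2:2].O=[C:8]=[O:5]`

`O=[C:8]1[CH2:2][C:1](C(F)(F)F)=[C:9](c2ccccc2)[CH2:3][O:5]1>>O=[C:8]=[O:5].FC(F)(F)[C:1](=[CH2:2])[C:9](c1ccccc1)=[CH2:3]`

As drawn, from left to right, either reaction is a retro-hetero-Diels-Alder loss of carbon dioxide from a 3,6-dihydro-2-pyranone to a diene.

The formyl member and the trifluoromethyl member share one skeleton: a six-membered cyclic ester holding one carbon-carbon double bond. Round the ring, C1 is double-bonded to C9, C9 is joined to the methylene carbon C3, C3 to the ring oxygen O5, O5 to the carbonyl carbon C8, C8 to the methylene carbon C2, and C2 to C1. C9 carries a phenyl group in both molecules. Two bonds break, C2-C8 and C3-O5, and no new bond forms between separate atoms. C2-C1 rises to a double bond, C9-C3 rises to a double bond, O5-C8 rises to a double bond, and C1-C9 drops to a single bond. The one group that is changed sits on C1: a formyl group in the formyl member, a trifluoromethyl group in the trifluoromethyl member. C1 belongs to neither breaking bond; it is directly bonded to C2, one end of the breaking C2-C8 bond. The products are carbon dioxide, made up of C8, O5 and the carbonyl oxygen, and a diene whose carbon chain runs C2, C1, C9, C3, with methylene ends at C2 and C3, the phenyl group on C9 and the changed group on C1.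

A barrier means, for both members, the height above the reactant at its lowest located minimum; no structure is optimised anew for the other kind of energy: geometries and harmonic frequencies are those of B3LYP-D3(BJ)/def2-SVP; gaps of 1.0 kcal/mol or less are left uncalled; the level B3LYP-D3(BJ)/def2-SVP and the gas phase apply to every barrier here; the free energies are for 298.15 K, each molecule taken as an ideal gas at 1 atm.

The formyl member's barrier stands at 46.0 kcal/mol and the trifluoromethyl member's at 44.1 kcal/mol in electronic energy; the trifluoromethyl member's is the lower by 1.9 kcal/mol.

In free energy the barrier is 42.9 kcal/mol for the formyl member and 41.5 kcal/mol for the trifluoromethyl member; the trifluoromethyl member's is the lower by 1.4 kcal/mol.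

The change from electronic energy to free energy moves the formyl member's barrier by -3.1 kcal/mol and the trifluoromethyl member's by -2.6 kcal/mol; the gap between the two, counted as the trifluoromethyl member's barrier less the formyl member's, changes from -1.9 kcal/mol to -1.4 kcal/mol, by 0.5 kcal/mol.

Across 387 counted pairs of 306 reactions in this class, by size, the median move is 2.1 kcal/mol for a barrier and 0.5 kcal/mol for a gap, and eight gaps of ten move by 1.1 kcal/mol or less; 267 of the pairs have a gap that is called in electronic energy: in free energy the order is kept in 242 of these, turned round in 1 and too close to call in 24; the count takes in this pair too.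

With a further pair of the class in view, what the gap is in electronic energy serves as the estimate in free energy, and eight of ten stay within 1.1 kcal/mol of that; against a gap's 0.5 kcal/mol, a barrier's own median move is 2.1 kcal/mol: twice as much or more; what is counted is what the change of the kind of energy does to a pair's gap, not the error of the harmonic treatment.

This pair's gap moves by 0.5 kcal/mol, within the allowance of 1.1 kcal/mol; the trifluoromethyl member has the lower barrier in electronic energy and in free energy alike: the order holds.

How often such an estimate holds was counted on some computed cases of the class; for further cases it may hold less often.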